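`COC(=O)[C:4]([C:7](CC#N)=[CH2:8])=[N+:6]=[N-:2]`

A methyl ester group stands on C4, the diazo carbon, and a cyanomethyl group on the neighbouring alkene carbon C7, in the reaction `COC(=O)[C:4]([C:7](CC#N)=[CH2:8])=[N+:6]=[N-:2]>>COC(=O)[C:4]1=[C:7](CC#N)[CH2:8][N:2]=[N:6]1`. The step drawn here, read from left to right, is a 1,5-electrocyclisation of a vinyldiazo compound to a 3H-pyrazole. In the reactant `[CH2:8]=[C:7](CC#N)[C:4](=[N+:6]=[N-:2])C(=O)OC`, N6 is bonded to C4 and bears the formal positive charge, while N2, at the end of the diazo unit, bears the formal negative charge. C7 is joined to C4 by a single bond and to the methylene end C8 by a double bond. C8 carries two hydrogens and no other substituent. The atoms C8, C7, C4, N6 and N2 make up an open chain as drawn, with C8 and N2 at its two ends. Between these ends the new bond C8-N2 forms. C7-C4 rises to a double bond, and C8-C7 and C4-N6 each drop to a single bond. The product `COC(=O)[C:4]1=[C:7](CC#N)[CH2:8][N:2]=[N:6]1` is a five-membered ring with no formal charges, in which C8 is a ring methylene between C7 and N2. No structure was relaxed in a solvent model: each such model acts on the gas-phase geometries as they are; one level serves throughout, B3LYP-D3(BJ)/def2-SVP, and the energies are electronic; as its zero a barrier has the reactant at its lowest located minimum. For this step a barrier of 26.8 kcal/mol in a conductor-like polarizable continuum model of acetonitrile stands beside one of 26.0 kcal/mol in the SMD (solvation model based on density) continuum model of acetonitrile; the shift with the change of model is -0.8 kcal/mol. Among the steps counted for the class, 97 in all, the median of the shifts is -0.6 kcal/mol, and -0.7 kcal/mol to -0.3 kcal/mol is the span of eight in ten; this step, itself counted, lies below that span. For a further step that belongs to this class, take 0.6 kcal/mol off the value in the conductor-like model of acetonitrile, and the result estimates that step's barrier in the SMD model of acetonitrile, in most cases within 0.3 kcal/mol, the farthest that the span runs from its median; the margin tells how well the one model's barrier can stand in for the other's, nothing on either model's accuracy. With this step's own numbers the rule reads 26.8 kcal/mol less 0.6 kcal/mol, or 26.2 kcal/mol; the barrier computed in the SMD model of acetonitrile is 26.0 kcal/mol; the two lie 0.2 kcal/mol apart, inside the margin; the barrier in the conductor-like model of acetonitrile, left as it is, lies 0.8 kcal/mol from the value computed in the SMD model of acetonitrile; the margin goes by the span's longer side, so a step past the end that lies nearer the median may still be inside it.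

How often such an estimate holds was counted on some computed cases of the class; for further cases it may hold less often.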